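`Br[C:5]#[N+:6][O-:2].CO[C:9]1=[CH:7]C(=O)CCC1>>CO[C@@:9]12CCCC(=O)[C@@H:7]1[O:2][N:6]=[C:5]2Br`

`[CH:5]#[N+:6][O-:2].CO[C:9]1=[CH:7]C(=O)CCC1>>CO[C@@:9]12CCCC(=O)[C@@H:7]1[O:2][N:6]=[CH:5]2`

The pair shown is made of two reactions of a single class: from left to right as drawn, a 1,3-dipolar cycloaddition of a nitrile oxide to an alkene each time.

The bromo member and the hydrogen member start from the same ring partner: a six-membered cyclic ketone with a methoxy group on C9, C9 double-bonded to C7, and C7 next to the carbonyl carbon. The other molecule on each left-hand side is a nitrile oxide: C5 triple-bonded to N6, and N6 bonded to O2, with a positive formal charge on N6 and a negative one on O2. Each right-hand side is a single molecule with two rings. The six-membered ring now shares the C9-C7 edge with a new five-membered ring made up of C5, N6, O2, C7 and C9. Two bonds are new: C5-C9 and O2-C7. The triple bond C5-N6 is gone, and a double bond stands in its place. The double bond C9-C7 is gone too, as C9-C7 drops to a single bond. The formal charges on N6 and O2 are gone as well. The one changed group is on C5: bromine in the bromo member, hydrogen in the hydrogen member. On both sides it sits directly on an atom whose bonds change: on the left on the triple-bonded carbon of the nitrile oxide, on the right on the ring carbon that carries the new bond to C9.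

Gas phase and electronic energy are common to the four reaction energies; the same structures, those optimised at B3LYP-D3(BJ)/def2-SVP, are used at both levels; right-hand side less left-hand side, taken between the separate, relaxed molecules of the two sides: that is either member's reaction energy; reaction energies are ranked with their signs, the more negative being the lower, and not ranked at 1.0 kcal/mol or less apart.

The reaction energies at B3LYP/def2-SVP are -23.8 kcal/mol (the bromo member) and -17.6 kcal/mol (the hydrogen member), so that the bromo member lies 6.2 kcal/mol lower.

The bromo member's reaction energy at B3LYP-D3(BJ)/def2-SVP amounts to -33.5 kcal/mol, the hydrogen member's to -24.5 kcal/mol; the difference comes to 9.0 kcal/mol, and the lower value belongs to the bromo member.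

The difference, the hydrogen member's reaction energy less the bromo member's, is what a formal exchange would cost or give: the hydrogen member's reaction forwards together with the bromo member's backwards.

The step from B3LYP/def2-SVP to B3LYP-D3(BJ)/def2-SVP changes the reaction energy of the bromo member by -9.7 kcal/mol and that of the hydrogen member by -6.9 kcal/mol; the difference between the two changes by 2.8 kcal/mol, from +6.2 kcal/mol to +9.0 kcal/mol.

From 961 reactions of this class 865 pairs were formed and counted: a reaction energy shifts by 7.4 kcal/mol in the median, a difference by 0.6 kcal/mol (sizes only); eight in ten differences change by 1.3 kcal/mol at most; 597 pairs can be ranked at B3LYP/def2-SVP, and at B3LYP-D3(BJ)/def2-SVP the ranking is unchanged in 528, reversed in 8 and lost, as too close, in 61; that count includes this pair.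

If a further pair from the class is to be judged, estimate the difference at B3LYP-D3(BJ)/def2-SVP by the one at B3LYP/def2-SVP; eight times out of ten the two lie within 1.3 kcal/mol; of the 597 ranked pairs the ranking survives in 528; one reaction energy alone shifts by 7.4 kcal/mol in the median, at least double the 0.6 kcal/mol of a difference; the counts compare one setting with the other and give no verdict on either level.

In this pair the difference changes by 2.8 kcal/mol, outside the rule's 1.3 kcal/mol; and the bromo member keeps the lower reaction energy from B3LYP/def2-SVP to B3LYP-D3(BJ)/def2-SVP.

How often such an estimate holds was counted on some computed cases of the class; for further cases it may hold less often.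

With the geometries unchanged, a better level, ωB97M-V/def2-TZVP, gives reaction energies of -42.4 kcal/mol for the bromo member and -32.6 kcal/mol for the hydrogen member.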